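`COc1ccc([C:4](=[O:2])[CH:5]=[C:6]=[O:10])cc1.FC(F)(F)[CH:8]=[O:3]>>COc1ccc([C:4]2=[CH:5][C:6](=[O:10])[O:3][C@@H:8](C(F)(F)F)[O:2]2)cc1`

`COc1ccc([C:4](=[O:2])[CH:5]=[C:6]=[O:10])cc1.[CH2:8]=[O:3]>>COc1ccc([C:4]2=[CH:5][C:6](=[O:10])[O:3][CH2:8][O:2]2)cc1`

The two reactions shown share their class: either one, taken from left to right as drawn, is a [4+2] cycloaddition of an alpha-oxoketene with a carbonyl compound to a 1,3-dioxin-4-one.

The ketene is the same in both reactions. Its methoxyphenyl ring carries the ketone carbon C4, which bears O2; C4 is joined to C5, C5 is double-bonded to C6, and C6 is double-bonded to O10. The second molecule on the left-hand side is an aldehyde with its carbonyl made up of C8 and O3: trifluoroacetaldehyde in the trifluoromethyl member, formaldehyde in the hydrogen member. Each right-hand side is one molecule, built on a six-membered ring with two oxygens in it. Reading round that ring in either product gives O2, C4, C5, C6, O3, C8 and back to O2. Two bonds are new: O2-C8 forms and C6-O3 forms. Each pair of atoms joined on the left-hand side is still joined on the right-hand side, but C8-O3 drops to a single bond, O2-C4 drops to a single bond and C5-C6 drops to a single bond, while C4-C5 rises to a double bond. The one group that changes sits on C8: a trifluoromethyl group in the trifluoromethyl member, a hydrogen atom in the hydrogen member. It is attached directly to an atom whose bonds change, on each side of the arrow: on the left-hand side to the aldehyde carbon, on the right-hand side to the ring carbon between O2 and O3.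

Which member has the lower, that is the more negative, reaction energy is said only for differences above 1.0 kcal/mol; gas phase and electronic energy are common to the four reaction energies; structures are not part of the comparison: reactants and products are those optimised at B3LYP-D3(BJ)/def2-SVP for both levels; right-hand side less left-hand side, taken between the separate, relaxed molecules of the two sides: that is either member's reaction energy. Taken at B3LYP-D3(BJ)/def2-SVP, the reaction energy is -37.0 kcal/mol in the trifluoromethyl member's case and -36.9 kcal/mol in the hydrogen member's; with a difference of 0.1 kcal/mol no lower member is named. The trifluoromethyl member has a reaction energy of -29.3 kcal/mol at B3LYP-D3(BJ)/def2-TZVP, the hydrogen member one of -30.6 kcal/mol; the two differ by 1.3 kcal/mol, with the hydrogen member the lower. On paper, the hydrogen member's reaction forwards and the trifluoromethyl member's backwards add up to an exchange, whose energy is the hydrogen member's reaction energy less the trifluoromethyl member's. The shifts from B3LYP-D3(BJ)/def2-SVP to B3LYP-D3(BJ)/def2-TZVP are +7.7 kcal/mol (the trifluoromethyl member) and +6.3 kcal/mol (the hydrogen member); the difference reads +0.1 kcal/mol at B3LYP-D3(BJ)/def2-SVP and -1.3 kcal/mol at B3LYP-D3(BJ)/def2-TZVP and so changes by 1.4 kcal/mol. The count for this class covers 824 pairs built from 468 reactions: a pair's difference changes by a median of 0.5 kcal/mol, against 7.5 kcal/mol for a reaction energy alone, both as sizes; in eight pairs out of ten the change is 1.0 kcal/mol or less; ranking is possible at B3LYP-D3(BJ)/def2-SVP for 551 pairs: at B3LYP-D3(BJ)/def2-TZVP the ranking comes out the same in 502, opposite in none, too close to call in 49; this pair was itself counted. Given a further pair from this class, the difference at B3LYP-D3(BJ)/def2-SVP serves as the estimate at B3LYP-D3(BJ)/def2-TZVP, to within 1.0 kcal/mol eight times out of ten; in 502 of the 551 ranked pairs the lower member stays the same; one reaction energy alone shifts by 7.5 kcal/mol in the median, at least double the 0.5 kcal/mol of a difference; the 1.0 kcal/mol reflects how the differences scatter, not how accurate either level is. In this pair the difference changes by 1.4 kcal/mol, outside the rule's 1.0 kcal/mol; no ranking can be given at B3LYP-D3(BJ)/def2-SVP; at B3LYP-D3(BJ)/def2-TZVP the hydrogen member is the lower.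

How often such an estimate holds was counted on some computed cases of the class; for further cases it may hold less often.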